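In `C[C:1](=O)[OH:7].C=[C:5]=[C:3](C)C>>C=[C:5]([OH:7])[C:3](C)(C)[C:1](C)=O`, two bonds have to be made, C1-C3 and O7-C5, and one has to be broken, C1-O7. C1 is the carbonyl carbon of the acid and O7 its hydroxyl oxygen. C3 is the allene carbon that bears the two methyl groups, and C5 is the central allene carbon, doubly bonded to C3 and to the methylene end. C3-C5 drops to a single bond. In the product, C3 is a quaternary carbon that carries two methyl groups, the acetyl group through C1, and C5. C5 carries the hydroxyl group on O7 and keeps its double bond to the methylene end. The hydroxyl group thus passes from C1 to C5 in the same step. At the saddle point of this step, the reacting atoms C1, C3, C5 and O7 form a ring of four atoms. This saddle point and the minima on both sides were optimised at B3LYP-D3(BJ)/def2-SVP in the gas phase, and each other level is a single point on those geometries. How high is the barrier at the level of the geometry? What do the two other levels give for the same saddle point? By how much does each differ? Unless something else is named, an energy here is an electronic energy at B3LYP-D3(BJ)/def2-SVP in the gas phase, and a barrier is counted from the separated molecules. For this step the calculation gives a 52.8 kcal/mol barrier in electronic energy above the separated molecules at B3LYP-D3(BJ)/def2-SVP in the gas phase. The first single point yields a 60.9 kcal/mol barrier in electronic energy above the separated molecules at B3LYP/def2-SVP//B3LYP-D3(BJ)/def2-SVP in the gas phase. The second single point comes to a 59.4 kcal/mol barrier in electronic energy above the separated molecules at M06-2X/def2-TZVP//B3LYP-D3(BJ)/def2-SVP in the gas phase. Now to the differences, beginning with the dispersion term that the level of the geometry contains. At B3LYP-D3(BJ)/def2-SVP, in electronic energy, the D3(BJ) dispersion term lowers the barrier, counted from the separated molecules, by 8.1 kcal/mol. Last comes the second single point, and going from B3LYP-D3(BJ)/def2-SVP to M06-2X/def2-TZVP//B3LYP-D3(BJ)/def2-SVP, in electronic energy in the gas phase, raises the barrier, counted from the separated molecules, by 6.6 kcal/mol.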